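Which bonds change in `FC(F)[C:5]#[N+:3][CH-:6][C:1]1=[C:4]([CH3:10])CCC1>>FC(F)/[CH:5]=[N:3]/[CH:6]=[C:1]1/CCC[C:4]1=[CH2:10]`, and what can I say about the barrier of this step?

H10-C5 has to form and H10-C10 has to break. As drawn, from left to right, this step is a [1,6] shift of hydrogen from a methyl group, cis to the dipole on the far carbon of the vinyl group, to the nitrile carbon of a C-vinyl nitrile ylide, giving a 2-azatriene. Let us go through the reactant slowly, starting at its five-membered carbocycle, where a ring double bond joins C1 and C4. C4 carries the methyl group, whose carbon C10 holds H10. C1 carries C6, which bears one hydrogen and a formal negative charge. C6 is bonded to N3, which has a formal positive charge and a triple bond to C5. C5, the nitrile carbon, also bears the difluoromethyl group. As H10-C10 breaks, C10-C4 rises to a double bond. C4-C1 drops to a single bond, and C1-C6 rises to a double bond. In the product, the two new carbon-carbon double bonds stand outside the ring at C4 and C1, with C10 as a methylene end. C5 now bears the former H10 beside the difluoromethyl group and has a double bond to N3, and the formal charges on C6 and N3 are gone.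

Measured from the reactant at its lowest located minimum, the two barriers share one level, B3LYP-D3(BJ)/def2-SVP in the gas phase, which also gave geometries and harmonic frequencies; in this class one molecule passes through the saddle point. No vibration is ever at rest; what all of them keep at absolute zero is the zero-point energy, and its change enters the barrier. A barrier of 12.7 kcal/mol with zero-point energy stands beside this step's electronic barrier of 15.0 kcal/mol: the correction is -2.3 kcal/mol. A median correction of -2.2 kcal/mol comes from 166 counted steps of the class; the range -2.5 kcal/mol to -2.0 kcal/mol covers four of five; the step told here lies inside that range. Once 2.2 kcal/mol was taken off, the electronic barrier came within the margin, 0.3 kcal/mol, of the barrier with zero-point energy in at least four of five counted steps; estimate a further step likewise. The rule's answer for this step is 12.8 kcal/mol, the calculated barrier 12.7 kcal/mol; they part by 0.1 kcal/mol: inside the margin.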